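I begin with the frontier orbitals of this step: `COC[C:6]#[N+:9][S-:3].C[C:7](C)=[N:8]C(F)(F)F>>COC[C:6]1=[N:9][S:3][C:7](C)(C)[N:8]1C(F)(F)F`. Partner A is `COC[C:6]#[N+:9][S-:3]`, which bears S3, C6 and N9, and partner B is `C[C:7](C)=[N:8]C(F)(F)F`, which bears C7 and N8. For partner A the calculation has the HOMO of partner A at -5.9 eV at B3LYP-D3(BJ)/def2-SVP and the LUMO of partner A at -0.8 eV at B3LYP-D3(BJ)/def2-SVP. Partner B shows the HOMO of partner B at -7.7 eV at B3LYP-D3(BJ)/def2-SVP and the LUMO of partner B at -1.2 eV at B3LYP-D3(BJ)/def2-SVP. I pair each HOMO with the other partner's LUMO. The gap from the HOMO of partner B to the LUMO of partner A at B3LYP-D3(BJ)/def2-SVP, 6.9 eV, is larger than the gap from the HOMO of partner A to the LUMO of partner B at B3LYP-D3(BJ)/def2-SVP, 4.7 eV. I note that and move on to the drawing.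

As drawn, from left to right, this step is a 1,3-dipolar cycloaddition of a nitrile sulfide to an imine.

I read the atoms now. In partner A, a methoxymethyl group sits on C6. C6 is triple-bonded to N9, and N9 carries S3. N9 has a formal plus charge and S3 a formal minus charge. In partner B, C7 bears two methyl groups and is double-bonded to N8. N8 bears a trifluoromethyl group. The product is a five-membered ring. I commit to the bookkeeping: C6-N8 forms and S3-C7 forms. N8-C7 drops to a single bond. C6-N9 goes from triple to double as drawn. What is open? How long are the new bonds at the saddle point? Which of them has come further? Does the path pass through one stage or two? Which partner gives electrons? How high is the barrier?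

Geometry next. The saddle point has 2.08 Å for C6-N8 and 2.64 Å for S3-C7 at the transition state. Beside these I set C6-N8 at 1.43 Å at the product end of the path and S3-C7 at 1.87 Å. The charges are IAO charges and the bond orders are of Wiberg's kind, in the IAO basis, at B3LYP-D3(BJ)/def2-SVP. The new bonds carry a bond order of 0.31 for C6-N8 at the transition state and a bond order of 0.30 for S3-C7. The old ones carry a bond order of 2.21 for C6-N9 and a bond order of 1.50 for N8-C7. Which new bond has come further? At the transition state, S3-C7 and C6-N8 are about equally far along. Counting progress, C6-N8 stands at 29% of its change in bond order at the transition state, and S3-C7 stands at 32% of its change in bond order. On average the two forming bonds stand at 31% of their change in bond order. Where does that place the saddle point? The transition state is early. And the shape of the path? The path has a single stage.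

Now the electrons. Which partner gives them? Partner A has given up 0.04 e of charge at the transition state, and partner B has taken up 0.04 e of charge at the transition state. On S3 I find a charge of -0.14 e on S3 at the reactant end of the path and then a charge of -0.04 e on S3 at the transition state.

Now the energy. Unless something else is named, barriers are counted from the complex of the two partners and given in electronic energy, in the gas phase, at ωB97M-V/def2-TZVP//B3LYP-D3(BJ)/def2-SVP. What does it cost to bend each partner into shape? The electronic distortion energy of partner A at B3LYP-D3(BJ)/def2-SVP in the gas phase, 19.0 kcal/mol, is larger than that of partner B, 5.8 kcal/mol. Set against this stands an electronic interaction energy of -26.6 kcal/mol between the two distorted partners at the transition state at B3LYP-D3(BJ)/def2-SVP in the gas phase. How high is the barrier, then? The calculation gives a barrier of 14.5 kcal/mol above the complex of the two partners, in electronic energy at ωB97M-V/def2-TZVP//B3LYP-D3(BJ)/def2-SVP in the gas phase. Where does the step end? Its end point carries a -28.9 kcal/mol reaction energy between the minima at the two ends of the path, in electronic energy at ωB97M-V/def2-TZVP//B3LYP-D3(BJ)/def2-SVP in the gas phase.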